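Looking at the two drawn molecules, the forecaster thought of a single ring closure in which both new bonds would be made in one transition state. For my own bookkeeping, here is the labelled reaction: `C/[CH:4]=[CH:2]/[CH:1]=[CH2:5].O=C[C:9](Br)=[CH2:6]>>C[C@H:4]1[CH:2]=[CH:1][CH2:5][CH2:6][C@@:9]1(Br)C=O`. Reading the drawing: C5-C6 forms and C4-C9 forms, so a six-membered ring closes. C4 carries the methyl group. C9 carries both the bromine and the formyl group, and C6 is a plain methylene end. C5 is a methylene end as well.

Now the reasoning behind the guesses. The forecaster reasoned that the four-carbon piece would act as the donor and that the bromo aldehyde would act as the acceptor. It expected the two new bonds to be very unequal in length. The forecaster argued that C9 should be awkward to reach for the methyl-bearing C4, since C9 has no hydrogen left and carries two groups. The forecaster also assumed that the acceptor orbital would have its greater weight on the methylene carbon C6. From both arguments it expected the C5-C6 contact to be the shorter one at the saddle point and the C4-C9 contact to be the longer one. The forecaster judged that both distances would still stand above a normal single-bond length and that the diene skeleton would be bent only a little, so that the transition state should come early on the path. For the barrier, the forecaster thought that the extra halogen should help the aldehyde along, and it expected the substitution at C9 to take part of that help back.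

On to the calculation. Names to keep straight: partner A is `[CH2:5]=[CH:1]/[CH:2]=[CH:4]/C`, which bears C1, C2, C4 and C5, and partner B is `[CH2:6]=[C:9](Br)C=O`, which bears C6 and C9. The optimised saddle point is the endo one, with the formyl group s-cis to the C6-C9 double bond, and its reacting atoms form a ring of six atoms. At the methylene ends, the geometry has C5-C6 measuring 2.01 Å at the transition state. The forecast of 2.09 Å for C5-C6 came out 0.08 Å too long, which counts as a hit. For reference, the same contact ends up as C5-C6 measuring 1.54 Å at the product end of the path. At the substituted ends, the saddle point shows C4-C9 measuring 2.76 Å at the transition state. On this distance, the forecast of 2.60 Å for C4-C9 came out 0.16 Å too short. In the finished ring the calculation has C4-C9 measuring 1.56 Å at the product end of the path.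

Next question for these notes: how far along are the bonds? A note on definitions: the charges are IAO charges and the bond orders are of Wiberg's kind, in the IAO basis, at B3LYP-D3(BJ)/def2-SVP. By that count, C5-C6 has covered 48% of the way to its product bond order at the transition state, and C4-C9 has covered 15% of the way to its product bond order. The old double bonds can be checked too: the diene side has a bond order of 1.43 for C5-C1 and a bond order of 1.59 for C2-C4, with a bond order of 1.33 for C1-C2 in between. The alkene of partner B shows a bond order of 1.42 for C6-C9. As an overall figure, on average the two forming bonds stand at 31% of their change in bond order. Position on the path: the blind forecast that the transition state would be early holds: the saddle point is early.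

A look at the electron flow, just for the file: the gap from the HOMO of partner A to the LUMO of partner B at B3LYP-D3(BJ)/def2-SVP, 3.8 eV, is smaller than the gap from the HOMO of partner B to the LUMO of partner A at B3LYP-D3(BJ)/def2-SVP, 6.7 eV. In terms of charge, partner A has given up 0.20 e of charge at the transition state.

Finally the energies. Convention to remember: unless something else is named, an energy here is an electronic energy at ωB97M-V/def2-TZVP on geometries from B3LYP-D3(BJ)/def2-SVP in the gas phase, and a barrier is counted from the separated molecules. At the level of the geometries there is a breakdown worth copying down: the 15.2 kcal/mol of electronic energy to distort partner A, the 10.2 kcal/mol of electronic energy to distort partner B and the electronic interaction energy of -19.5 kcal/mol between them add up to the barrier of 5.9 kcal/mol in electronic energy above the separated molecules at B3LYP-D3(BJ)/def2-SVP in the gas phase. The product side is reached with a -46.8 kcal/mol reaction energy in electronic energy between the separate, relaxed molecules of the two sides at ωB97M-V/def2-TZVP//B3LYP-D3(BJ)/def2-SVP in the gas phase. The other range-separated functional yields a barrier of 13.7 kcal/mol in electronic energy above the separated molecules at ωB97X-D/def2-TZVP//B3LYP-D3(BJ)/def2-SVP in the gas phase. The number I want to keep is a barrier of 13.8 kcal/mol in electronic energy above the separated molecules at ωB97M-V/def2-TZVP//B3LYP-D3(BJ)/def2-SVP in the gas phase. The blind forecast of 13.5 kcal/mol for the barrier in electronic energy above the separated molecules at ωB97M-V/def2-TZVP//B3LYP-D3(BJ)/def2-SVP in the gas phase came out 0.3 kcal/mol too low, which counts as a hit.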